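`CC(C)(c1ccco1)[C:3]#[CH:7].C[S:1][OH:4]>>CC(C)(c1ccco1)[C:3](=[CH2:7])[S@@:1](C)=[O:4]`

`CC(C)(c1cccc(Cl)c1)[C:3]#[CH:7].C[S:1][OH:4]>>CC(C)(c1cccc(Cl)c1)[C:3](=[CH2:7])[S@@:1](C)=[O:4]`

One class holds both reactions shown: taken from left to right as drawn, either one is a syn addition of a sulfenic acid to an alkyne over five centres, giving the vinyl sulfoxide.

The 2-furyl member and the 3-chlorophenyl member differ in a single group: the 2-furyl member has a furan ring, bound through the carbon next to its ring oxygen, and the 3-chlorophenyl member has a benzene ring with a chlorine atom meta to the point of attachment. The left-hand side of each reaction holds two molecules. One is a terminal alkyne, with C3 triply bonded to C7 and one hydrogen on C7. The other is the sulfenic acid, in which S1 bears a methyl group and is singly bonded to O4, and O4 carries H4. The right-hand side of each reaction holds one molecule, the vinyl sulfoxide. Two bonds are new there, C7-H4 and C3-S1; one is gone, O4-H4. C7-C3 is drawn triple on the left-hand side and double on the right-hand side, and the sulfur-oxygen bond is drawn single on the left-hand side and double on the right-hand side. The changed group stands on none of the atoms whose bonds change, but on an atom next to one. On both sides the ring is bonded to a quaternary carbon that also bears two methyl groups, and this quaternary carbon is bonded to C3, which places the ring one carbon removed from C3.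

Which member has the lower, that is the more negative, reaction energy is said only for differences above 1.0 kcal/mol; both reaction energies are defined alike: the difference between the separate, relaxed molecules of the two sides, with the left-hand side subtracted; at neither level is a structure relaxed again: reactants and products stand as optimised at B3LYP-D3(BJ)/def2-SVP; only the level changes; the reaction energies stay electronic and in the gas phase. The 2-furyl member's reaction energy at B3LYP-D3(BJ)/def2-SVP amounts to -28.1 kcal/mol, the 3-chlorophenyl member's to -27.6 kcal/mol: too close to call, the difference being 0.5 kcal/mol. For the reaction energy at ωB97M-V/def2-TZVP the calculation returns -32.0 kcal/mol for the 2-furyl member and -30.9 kcal/mol for the 3-chlorophenyl member; the two differ by 1.1 kcal/mol, with the 2-furyl member the lower. The difference, the 3-chlorophenyl member's reaction energy less the 2-furyl member's, is itself a reaction energy: that of a formal exchange, the 3-chlorophenyl member's reaction run forwards and the 2-furyl member's run backwards. The step from B3LYP-D3(BJ)/def2-SVP to ωB97M-V/def2-TZVP changes the reaction energy of the 2-furyl member by -3.9 kcal/mol and that of the 3-chlorophenyl member by -3.3 kcal/mol; that takes the difference from +0.5 kcal/mol to +1.1 kcal/mol: a change of 0.6 kcal/mol. For this class the count runs over 279 pairs, which draw on 200 reactions: a reaction energy shifts by 4.4 kcal/mol in the median, a difference by 0.6 kcal/mol (sizes only); eight in ten differences change by 1.4 kcal/mol at most; a lower member is named at B3LYP-D3(BJ)/def2-SVP in 191 pairs; at ωB97M-V/def2-TZVP that member stays lower in 159, gives way in none, and the call is too close in 32; this pair was itself counted for the class. In the case of one more pair from this class, the difference at B3LYP-D3(BJ)/def2-SVP is kept as the estimate at ωB97M-V/def2-TZVP, with 1.4 kcal/mol either way covering eight cases out of ten; the lower member stays the lower in 159 of 191 pairs that can be ranked; one reaction energy alone shifts by 4.4 kcal/mol in the median, at least double the 0.6 kcal/mol of a difference; what is measured is the change of level, not the error of either level. This pair's own difference changes by 0.6 kcal/mol between the two settings, within the rule's 1.4 kcal/mol; no ranking can be given at B3LYP-D3(BJ)/def2-SVP; at ωB97M-V/def2-TZVP the 2-furyl member is the lower.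

How often such an estimate holds was counted on some computed cases of the class; for further cases it may hold less often.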